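Let us start with what the forecaster has on the board and what it lacks. It has the structures, the bonds that change, the level and the medium, and it has no computed number at all. We write the step out in full: `c1cc2c(nc(N[c:6]3[cH:2][cH:4]c(c(F)c3OC)N3CCN(C(C)C)CC3)nc2[nH]1)Nc1cccc(c1C(N)=O)F.[CH3:8]>>N1(C2=C(F)C(=[C:6]([C@H:2]([CH:4]2)[CH3:8])Nc2nc(c3cc[nH]c3n2)Nc2c(c(ccc2)F)C(N)=O)OC)CCN(C(C)C)CC1`

In kind, the step is an attack of a small carbon radical at a carbon of a six-membered aromatic ring.

Let us read the labels together. C8 is the carbon of the methyl radical. C2 is a ring carbon bearing one hydrogen. On one side of it stands C4, which bears one hydrogen too, and on the other stands C6, which carries the amine nitrogen. In the product as drawn, C2 is a tetrahedral carbon with a hydrogen and the methyl group, and the unpaired electron is drawn on C4. C2-C8 forms. C2-C4 and C6-C2 each drop to a single bond.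

The forecaster reasoned that the ring pays a real electronic price for this addition. The forecaster pictured the unpaired electron spread over C6, C4 and the fluorine-bearing carbon. The forecaster reasoned that the nitrogen on C6 should donate into that radical and ease the barrier slightly. The forecaster judged the methyl radical nearly neutral in polarity, so it expected no strong polar acceleration from the electron-rich ring. Dispersion attraction between the radical and the large substrate was expected to help as well. The forecaster expected this barrier to lie a little below that of methyl adding to plain benzene. The forecaster assumed an exothermic step, so it expected an early transition state with the forming bond long.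

We turn to the calculation. Before we write an energy on the board, barriers start from the isolated molecules, in gas-phase electronic energy.

Both geometries and energies were obtained with a neural network potential, OrbMol v2.

For the addition of C8 to C2, the computation returns a 7.1 kcal/mol barrier. The blind guess of 7.0 kcal/mol for the barrier proved 0.1 kcal/mol too low. For the balance of the whole step we write down a -17.6 kcal/mol reaction energy, between the isolated, relaxed molecules of the two sides. The path started from a single initial conformer.

Now the geometry, with the ring bonds on the left of the board. We write up C2-C4 at 1.39 Å at the reactant end and C6-C2 at 1.39 Å at the reactant end. Beside them we set C2-C4 at 1.41 Å at the saddle point and C6-C2 at 1.42 Å at the saddle. The board then carries a C2-C4 length of 1.50 Å at the end of the path and C6-C2 at 1.50 Å at the end of the path. For the new bond we write C2-C8 at 1.54 Å at the path's end, and beside it C2-C8 at 2.17 Å at the saddle. The forecast of 2.29 Å for C2-C8 proved 0.12 Å too long. The potential stands in for ωB97M-V in def2-TZVPD. The energy of the separated reactants was raised by four tenths of a kcal/mol, to match DFT on steps of this kind.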